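The drawn reaction `COc1cccc([C:1]2=[C:4](Cl)[C:5](=O)[C:8](=[O:2])[N:6]2C)c1>>COc1cccc(/[C:1]([C:4](Cl)=[C:5]=O)=[N:6]\C)c1.[C-:8]#[O+:2]` carries a methyl group on N6, a chlorine atom on C4 and, on C1, a phenyl ring with a methoxy group meta to the point of attachment.

The step drawn here, read from left to right, is a loss of carbon monoxide from a pyrrole-2,3-dione to an imidoylketene.

The reactant is a five-membered ring of one nitrogen and four carbons, with two adjacent carbonyl groups and one carbon-carbon double bond. Within this ring, N6 is joined to C1 and C8; C8 carries the carbonyl oxygen O2 and is joined to C5, which carries the second carbonyl oxygen; C5 is joined to C4, and C4 is double-bonded to C1. The product side holds two separate molecules. One is an open chain in which C1 bears the aryl ring, is double-bonded to N6 and is singly bonded to C4, while C4 bears the chlorine atom and is double-bonded to C5, the carbon of a terminal carbonyl group. The other is carbon monoxide, built from C8 and O2, with a formal negative charge on C8 and a formal positive charge on O2.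

Two bonds break, N6-C8 and C8-C5, and these are the two ring bonds of C8. No bond joins two atoms that were apart in the reactant. N6 has three carbon neighbours on the left of the drawing and two on the right; C5 has lost C8 as a neighbour. N6-C1 rises to a double bond, C5-C4 rises to a double bond, and C4-C1 drops to a single bond. C8-O2 is drawn double in the ring and triple in carbon monoxide.

Reaction energies are differences between the separate, relaxed molecules of the two sides; both levels are run on one set of geometries, from B3LYP-D3(BJ)/def2-SVP; all energies are electronic energies in the gas phase. The reaction energy of this step is 47.3 kcal/mol at B3LYP-D3(BJ)/def2-SVP, 38.8 kcal/mol at B3LYP-D3(BJ)/def2-TZVP; that is a shift of -8.5 kcal/mol. In this class, with 226 steps counted, the median shift is -9.1 kcal/mol and eight of ten fall between -9.6 kcal/mol and -8.5 kcal/mol; among those counted, this step lies at the upper end of that span. For a further step of this class, take 9.1 kcal/mol off its reaction energy at B3LYP-D3(BJ)/def2-SVP to estimate the one at B3LYP-D3(BJ)/def2-TZVP; 0.6 kcal/mol is the margin (how far that span reaches from its median); what the margin covers is the shift's spread among the counted steps, not the error of either level. Worked on this step, 47.3 kcal/mol less 9.1 kcal/mol makes 38.2 kcal/mol; the calculation at B3LYP-D3(BJ)/def2-TZVP has 38.8 kcal/mol, a gap of 0.6 kcal/mol, inside the margin.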